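`[CH2:1]=[O+:3][O-:6].CC(C)[C:4](C)=[CH2:8]`

Two hydrogens sit on C1 of the carbonyl oxide `[CH2:1]=[O+:3][O-:6]`; O3 in the middle carries the positive charge and O6 at the end carries the negative one. In the alkene `CC(C)[C:4](C)=[CH2:8]`, C4 bears a methyl group and an isopropyl group, and C8 at the other end of the double bond is a methylene end with two hydrogens. The product side holds one molecule, `CC(C)[C@@:4]1(C)[CH2:1][O:3][O:6][CH2:8]1`. As drawn, from left to right, this step is a 1,3-dipolar cycloaddition of a carbonyl oxide to an alkene. Two bonds form: C1-C4 joins the carbon of the carbonyl oxide to the substituted alkene carbon, and O6-C8 joins the end oxygen to the methylene end. C1-O3 drops to a single bond, and C4-C8 drops to a single bond. Both formal charges are gone from the product side. The new ring has five atoms, two of them neighbouring oxygens. C4 ends up with four carbon neighbours and no hydrogen. Both levels are run on one set of geometries, from B3LYP-D3(BJ)/def2-SVP; by reaction energy is meant the difference between the separate, relaxed molecules of the two sides; electronic energies in the gas phase are used throughout. For this step the calculation gives a reaction energy of -64.3 kcal/mol at B3LYP-D3(BJ)/def2-SVP and of -56.9 kcal/mol at B3LYP-D3(BJ)/def2-TZVP: a shift of +7.4 kcal/mol. Over 241 counted steps of this class, the median shift is +7.1 kcal/mol, with eight of ten between +6.5 kcal/mol and +8.1 kcal/mol; this step, one of those counted, lies inside that span. On a further step of the class, the class's rule gives that step's reaction energy at B3LYP-D3(BJ)/def2-TZVP as the one at B3LYP-D3(BJ)/def2-SVP plus 7.1 kcal/mol, with a margin of 1.0 kcal/mol, that span's farthest reach from its median; it is the shift's spread that the margin measures: how near either level comes to the true value is another matter. On this step: -64.3 kcal/mol plus 7.1 kcal/mol gives -57.2 kcal/mol; the calculation at B3LYP-D3(BJ)/def2-TZVP has -56.9 kcal/mol, a gap of 0.3 kcal/mol, inside the margin. With the geometries unchanged, a better level, ωB97M-V/def2-TZVP, gives this step a reaction energy of -67.4 kcal/mol.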